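I start with what sits on the atoms that have to react. The azide is `FC(F)(F)c1ccc([N:3]=[N+:2]=[N-:1])cc1`. N3 carries a benzene ring, and that ring has a trifluoromethyl group at the position opposite N3. N2 stands in the middle of the chain. N1 stands at its free end and carries no group.

The partner is `c1cc([C:4]#[CH:9])co1`. C4 carries a furan ring. C9 carries a hydrogen. That is the whole difference between the two ends of the triple bond.

I count atoms next. The azide chain brings three nitrogens and the triple bond brings two carbons, so the new ring has five atoms. Each end of the chain must find one end of the triple bond. I see exactly two ways to pair them, and I write both down before thinking about energy.

One way is `FC(F)(F)c1ccc([N:3]=[N+:2]=[N-:1])cc1.c1cc([C:4]#[CH:9])co1>>FC(F)(F)c1ccc(-[n:3]2[n:2][n:1][c:4](-c3ccoc3)[cH:9]2)cc1`. Here N3-C9 forms and N1-C4 forms. In the new ring, C9 stands between N3 and C4, so the benzene ring and the furan ring sit on atoms that are not bonded to each other. I call this the substituted carbon at terminal nitrogen path.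

The other way is `FC(F)(F)c1ccc([N:3]=[N+:2]=[N-:1])cc1.c1cc([C:4]#[CH:9])co1>>FC(F)(F)c1ccc(-[n:3]2[n:2][n:1][cH:9][c:4]2-c2ccoc2)cc1`. Here N3-C4 forms and N1-C9 forms. Now C4 is bonded straight to N3, so the two rings sit on neighbouring atoms of the triazole. I call this the substituted carbon at substituted nitrogen path. Two bonds form on each path, and the fork lies in which atoms they join.

What would one expect from the structures alone? The forecaster reasoned that the trifluoromethyl group would drain electron density from the azide. It reasoned that the empty orbital of the azide would be largest on N1 and the filled orbital largest on N3. It argued that the furan ring would act as a donor and build the filled orbital up on C9 and the empty orbital on C4. Both matches would pair N1 with C9 and N3 with C4. The forecaster reasoned that the two ring groups would begin to approach one another on that same path. It judged that this penalty would be small and would leave the orbital matching in front. The forecaster expected that the substituted carbon at substituted nitrogen path would have the lower barrier.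

Unless the sentence names something else, read every energy as electronic energy at ωB97M-V/def2-TZVP on geometries from B3LYP-D3(BJ)/def2-SVP in the gas phase and every barrier as measured from the separated molecules. On the two barriers, the blind forecast that the substituted carbon at substituted nitrogen path would have the lower barrier does not hold: the barrier in electronic energy above the separated molecules at ωB97M-V/def2-TZVP//B3LYP-D3(BJ)/def2-SVP in the gas phase on the substituted carbon at substituted nitrogen path, 19.3 kcal/mol, and that on the substituted carbon at terminal nitrogen path, 19.9 kcal/mol, are about the same.

I want to see the two saddle points now, one at a time. The charges are IAO charges and the bond orders are of Wiberg's kind, in the IAO basis, at B3LYP-D3(BJ)/def2-SVP. The transition state is early in both paths.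

I take the path with C9 on N3. N3-C9 stands at 22% of its change in bond order at the transition state of the substituted carbon at terminal nitrogen path, and N1-C4 stands at 23% of its change in bond order. At the transition state of the substituted carbon at terminal nitrogen path, N1-C4 and N3-C9 are about equally far along.

Now I take the path with C4 on N3. N3-C4 stands at 17% of its change in bond order at the transition state of the substituted carbon at substituted nitrogen path, and N1-C9 stands at 27% of its change in bond order.

I put the two barriers beside each other again and write down the gap. The barrier in electronic energy above the separated molecules at ωB97M-V/def2-TZVP//B3LYP-D3(BJ)/def2-SVP in the gas phase of the substituted carbon at terminal nitrogen path and that of the substituted carbon at substituted nitrogen path lie 0.6 kcal/mol apart, which counts as about the same. The substituted carbon at substituted nitrogen path and the substituted carbon at terminal nitrogen path lie too close to name a winner.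

Next I compare the azide ends at the two saddle points. I begin with the nitrogen that carries the benzene ring. There, the charge on N3 at the transition state of the substituted carbon at terminal nitrogen path, -0.17 e, is more positive than that at the transition state of the substituted carbon at substituted nitrogen path, -0.20 e. I move to the free end of the chain. Here, the charge on N1 at the transition state of the substituted carbon at substituted nitrogen path, -0.13 e, and that at the transition state of the substituted carbon at terminal nitrogen path, -0.14 e, are about the same.

I go on to the two products, `FC(F)(F)c1ccc(-n2cc(-c3ccoc3)nn2)cc1` and `FC(F)(F)c1ccc(-n2nncc2-c2ccoc2)cc1`. The reaction energy in electronic energy between the separate, relaxed molecules of the two sides at ωB97M-V/def2-TZVP//B3LYP-D3(BJ)/def2-SVP in the gas phase on the substituted carbon at substituted nitrogen path, -70.3 kcal/mol, and that on the substituted carbon at terminal nitrogen path, -71.3 kcal/mol, are about the same.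

One pair of barriers remains, taken with the method of the geometries. The barrier in electronic energy above the separated molecules at B3LYP-D3(BJ)/def2-SVP in the gas phase on the substituted carbon at substituted nitrogen path, 12.8 kcal/mol, is lower than that on the substituted carbon at terminal nitrogen path, 14.0 kcal/mol.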